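`CCC[C:7]#[N+:1][S-:2].CS[CH:3]=[CH2:5]>>CCC[C:7]1=[N:1][S:2][CH2:5][C@@H:3]1SC`

`CCC[C:7]#[N+:1][S-:2].c1cc([CH:3]=[CH2:5])co1>>CCC[C:7]1=[N:1][S:2][CH2:5][C@@H:3]1c1ccoc1`

The pair shown is made of two reactions of a single class: each time, from left to right as drawn, a 1,3-dipolar cycloaddition of a nitrile sulfide to an alkene.

The single change between the two structures is the group on C3: a methylthio group in the methylthio member, bound through its sulfur atom, and a 3-furyl group in the 3-furyl member, bound through a ring carbon. The left-hand side of each reaction holds two separate molecules. One is the nitrile sulfide common to both members, with a propyl chain on C7, a triple bond C7-N1, a formal positive charge on N1 and a formal negative charge on the terminal S2. The other is an alkene with the double bond C3-C5, in which C5 is a methylene end and C3 bears the varied group. The right-hand side holds one molecule, built on a five-membered ring. That ring runs through C7, N1, S2, C5 and C3. The new bonds are C7-C3 and S2-C5. C7-N1 is a double bond on the right-hand side, and C3-C5 drops to a single bond. Both formal charges are gone. The varied group stands directly on C3 on both sides, an atom whose bonds change: on the left-hand side on a carbon of the double bond, on the right-hand side on a ring carbon bonded to C7 and C5.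

The same structures, those optimised at B3LYP-D3(BJ)/def2-SVP, are used at both levels; lower means more negative or less positive, and a lower member is named only where the two differ by more than 1.0 kcal/mol; gas phase and electronic energy are common to the four reaction energies; both reaction energies are defined alike: the difference between the separate, relaxed molecules of the two sides, with the left-hand side subtracted. The methylthio member's reaction energy at B3LYP-D3(BJ)/def2-SVP amounts to -43.2 kcal/mol, the 3-furyl member's to -41.4 kcal/mol; the methylthio member's reaction energy is the lower of the two, by 1.8 kcal/mol. The reaction energies at B3LYP-D3(BJ)/def2-TZVP are -39.2 kcal/mol (the methylthio member) and -37.6 kcal/mol (the 3-furyl member); the difference comes to 1.6 kcal/mol, and the lower value belongs to the methylthio member. On paper, the 3-furyl member's reaction forwards and the methylthio member's backwards add up to an exchange, whose energy is the 3-furyl member's reaction energy less the methylthio member's. Putting B3LYP-D3(BJ)/def2-TZVP in place of B3LYP-D3(BJ)/def2-SVP shifts the methylthio member's reaction energy by +4.0 kcal/mol and the 3-furyl member's by +3.8 kcal/mol; the difference between the two changes by 0.2 kcal/mol, from +1.8 kcal/mol to +1.6 kcal/mol. For 1,143 counted pairs from 638 reactions of the class, a pair's difference changes by a median of 0.5 kcal/mol, against 3.6 kcal/mol for a reaction energy alone, both as sizes; in eight pairs out of ten the change is 1.1 kcal/mol or less; for the 887 pairs that can be ranked at B3LYP-D3(BJ)/def2-SVP, the ranking at B3LYP-D3(BJ)/def2-TZVP is the same in 827, reversed in none and too close to call in 60; this pair is one of the pairs counted for the class. For a pair of the class that was not counted, take the difference at B3LYP-D3(BJ)/def2-TZVP to be its value at B3LYP-D3(BJ)/def2-SVP: within 1.1 kcal/mol of that value eight times out of ten; in 827 of the 887 ranked pairs the lower member stays the same; single reaction energies are shifted at least twice as much, 3.6 kcal/mol against 0.5 kcal/mol in the median; agreement between the two settings is counted; the accuracy of either level is a separate matter. Carried over unchanged, this pair's difference would be off by 0.2 kcal/mol, within the 1.1 kcal/mol allowed; the methylthio member stays the lower member, at B3LYP-D3(BJ)/def2-SVP and at B3LYP-D3(BJ)/def2-TZVP.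

How often such an estimate holds was counted on some computed cases of the class; for further cases it may hold less often.

On the same geometries the more reliable ωB97M-V/def2-TZVP gives reaction energies of -48.8 kcal/mol for the methylthio member and -48.8 kcal/mol for the 3-furyl member. By those values the two reaction energies are too close to rank.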